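Look at the groups around the reacting atoms in `C[C:3]#[CH:8].C[Si](C)(C)C[S:1][OH:5]>>C[Si](C)(C)C[S@@:1](/[CH:8]=[CH:3]/C)=[O:5]`. The step drawn here, read from left to right, is a syn addition of a sulfenic acid to an alkyne over five centres, giving the vinyl sulfoxide. What sits on the alkyne? C3 bears a methyl group, C8 bears a hydrogen, and the triple bond C3-C8 joins them. And on the sulfenic acid? S1 bears a trimethylsilylmethyl group, a methylene carbon joined to a silicon with three methyl groups, and S1 is singly bonded to O5, which bears H5. Which bonds change? O5-H5 breaks, C3-H5 forms, and C8-S1 forms, which gives two new bonds to the two alkyne carbons. What is new in the product? C3-C8 is drawn as a double bond, with H5 and the methyl group on C3, and with S1 and the original hydrogen on C8. The methyl group and S1 are drawn trans across that double bond. The sulfur-oxygen bond is drawn double, and the oxygen bears no hydrogen. Harmonic frequencies, geometries and energies all come from B3LYP-D3(BJ)/def2-SVP, gas phase; both barriers are heights above the separated molecules; throughout this class two molecules meet at the saddle point. No vibration is ever at rest; what all of them keep at absolute zero is the zero-point energy, and its change enters the barrier. On this step a correction of -0.9 kcal/mol links the electronic barrier, 9.6 kcal/mol, to the barrier with zero-point energy, 8.7 kcal/mol. In the 338 steps counted for this class the median correction is -1.3 kcal/mol, four in five from -1.6 kcal/mol to -0.7 kcal/mol; this step's correction lies inside that range. The class's lesson for a further step: electronic barrier less 1.3 kcal/mol for the barrier with zero-point energy; a margin of 0.6 kcal/mol covered at least four in five counted steps. For this step the median correction gives 8.3 kcal/mol, the computed barrier 8.7 kcal/mol: a gap of 0.4 kcal/mol, inside the margin.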